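How high is the barrier of the step `O[CH:9]=[O:7].C[CH:1]([OH:2])[CH:5](C)C>>C[CH:1]=[O:2].C[CH:5](C)[CH:9](O)[OH:7]` at each of four levels of theory?

The bonds C9-C5 and O7-H2 have to be made, and the bonds C5-C1 and H2-O2 have to be broken. In addition, C1-O2 rises to a double bond and C9-O7 drops to a single bond. As drawn, C1 of the alcohol carries a methyl group, the hydroxyl group of O2 and H2, and C5, and C5 carries two methyl groups. The acid partner has C9 with a hydroxyl group and the double bond to O7. So H2 passes from O2 to O7, and C5 passes from C1 to C9. C1 and O2 leave with their methyl group as the aldehyde, while C9 ends with two hydroxyl groups and the fragment of C5 and its two methyl groups. At the saddle point the reacting atoms form a ring of six atoms: C9, O7, H2, O2, C1 and C5.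

The saddle point and the minima on both sides were optimised at B3LYP-D3(BJ)/def2-SVP; every other level here is a single point on those geometries. How high does the barrier come out at each level, and what reaction energy stands beside it?

Unless something else is named, an energy here is an electronic energy at B3LYP-D3(BJ)/def2-SVP in the gas phase, and a barrier is counted from the separated molecules. The calculation finds a barrier of 66.2 kcal/mol in electronic energy above the separated molecules at B3LYP-D3(BJ)/def2-SVP in the gas phase. Beside that barrier stands a reaction energy in electronic energy between the separate, relaxed molecules of the two sides at B3LYP-D3(BJ)/def2-SVP in the gas phase that comes to 11.7 kcal/mol.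

What part does the dispersion term play in the barrier? Next in order is B3LYP/def2-SVP, the same basis set with that term left out. A single point there yields a barrier of 72.6 kcal/mol in electronic energy above the separated molecules at B3LYP/def2-SVP//B3LYP-D3(BJ)/def2-SVP in the gas phase. The reaction side comes with a reaction energy in electronic energy between the separate, relaxed molecules of the two sides at B3LYP/def2-SVP//B3LYP-D3(BJ)/def2-SVP in the gas phase that comes to 10.9 kcal/mol. At B3LYP-D3(BJ)/def2-SVP, in electronic energy, the D3(BJ) dispersion term lowers the barrier, counted from the separated molecules, by 6.5 kcal/mol.

Two further levels remain, and the same two questions go to each. Take M06-2X/def2-TZVP next. This single point yields a barrier of 75.4 kcal/mol in electronic energy above the separated molecules at M06-2X/def2-TZVP//B3LYP-D3(BJ)/def2-SVP in the gas phase. Paired with it is a reaction energy in electronic energy between the separate, relaxed molecules of the two sides at M06-2X/def2-TZVP//B3LYP-D3(BJ)/def2-SVP in the gas phase that comes to 11.2 kcal/mol. Set against B3LYP-D3(BJ)/def2-SVP, M06-2X/def2-TZVP//B3LYP-D3(BJ)/def2-SVP raises the barrier, counted from the separated molecules, by 9.3 kcal/mol, both in electronic energy in the gas phase.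

The last single point brings a barrier of 77.2 kcal/mol in electronic energy above the separated molecules at ωB97M-V/def2-TZVP//B3LYP-D3(BJ)/def2-SVP in the gas phase. Paired with it is a reaction energy in electronic energy between the separate, relaxed molecules of the two sides at ωB97M-V/def2-TZVP//B3LYP-D3(BJ)/def2-SVP in the gas phase that comes to 11.5 kcal/mol. Set against B3LYP-D3(BJ)/def2-SVP, ωB97M-V/def2-TZVP//B3LYP-D3(BJ)/def2-SVP raises the barrier, counted from the separated molecules, by 11.0 kcal/mol, both in electronic energy in the gas phase.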